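`CO[C:6](=[CH2:7])[N-:3][N+:4]#[C:1]c1cccc(C#N)c1`

The bond we have to make is C1-C7, and we read it off the board: `CO[C:6](=[CH2:7])[N-:3][N+:4]#[C:1]c1cccc(C#N)c1>>CO[C:6]1=[N:3][N:4]=[C:1](c2cccc(C#N)c2)[CH2:7]1`. The drawing shows nothing breaking outright. Around that new bond the drawn orders shift: C6-C7 drops to a single bond, N3-C6 rises to a double bond, and C1-N4 goes from a triple bond to a double bond. The step drawn here, read from left to right, is a 1,5-electrocyclisation of an N-vinyl nitrile imine.

Let's look at who sits where. C6 carries the methoxy group, C7 is a methylene end, and C1 carries a phenyl ring with a cyano group on it. The formal charges are a minus on N3 and a plus on N4. The product is drawn as a neutral five-membered ring.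

Charges are IAO charges and bond orders are Wiberg bond orders in the IAO basis, at B3LYP-D3(BJ)/def2-SVP. So we have three questions for the saddle point. How far has C1-C7 come? What has happened along the chain of atoms between its two ends? Does charge pass from one end to the other?

The saddle point has a single imaginary frequency of 361i cm-1, and the optimised structure shows a C1-C7 distance of 2.51 Å at the transition state, with a bond order of 0.29 for C1-C7. For comparison, the ring has a C1-C7 distance of 1.51 Å at the product end of the path. C1-C7 stands at 24% of its change in bond order at the transition state. Along the chain, the same structure carries a bond order of 1.23 for N3-C6 and a bond order of 1.37 for N3-N4. The two multiple bonds at the termini of that chain stand at a bond order of 2.00 for C1-N4 and a bond order of 1.50 for C6-C7.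

Now the charge on the carbons that join: we start from C1 with a charge of 0.05 e at the reactant end of the path and arrive at C1 with a charge of 0.04 e at the transition state. The methylene end goes from C7 with a charge of -0.44 e at the reactant end of the path to C7 with a charge of -0.42 e at the transition state.

Where does this point lie between reactant and product? This is an early transition state, and along the path the bonds change in one stage.

How high is the climb? For the energies, unless the sentence names something else, read every energy as electronic energy at ωB97X-D/def2-SVP on geometries from B3LYP-D3(BJ)/def2-SVP in the gas phase and every barrier as measured from the reactant at its lowest located minimum. The calculation places the saddle point at a barrier that comes to 15.1 kcal/mol above the reactant at its lowest located minimum, in electronic energy at ωB97X-D/def2-SVP//B3LYP-D3(BJ)/def2-SVP in the gas phase.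

Does a polar continuum change that picture? At B3LYP-D3(BJ)/def2-SVP, in electronic energy, the SMD (solvation model based on density) continuum model of acetonitrile in place of the gas phase moves the barrier, counted from the reactant at its lowest located minimum, by 0.7 kcal/mol: the two values count as about the same.

And where does the step end? The closed ring comes out at a reaction energy that comes to -53.7 kcal/mol between the reactant and the product, each at its lowest located minimum, in electronic energy at ωB97X-D/def2-SVP//B3LYP-D3(BJ)/def2-SVP in the gas phase.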